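In `C[C:9]#[C:8]C.Br[B:3](Br)[Br:5]>>C/[C:9](=[C:8](\C)[Br:5])[B:3](Br)Br`, the bonds to make are C9-B3 and C8-Br5, and the bond to break is B3-Br5. As drawn, from left to right, this step is a haloboration of an alkyne, boron and the halogen adding to one side over four centres.

The left side holds two molecules. `C[C:9]#[C:8]C` is a four-carbon alkyne, with C9 and C8 joined by the triple bond and one methyl group on each of them. `Br[B:3](Br)[Br:5]` is boron tribromide, a boron atom B3 carrying three bromine atoms, Br5 among them. The right side holds one molecule, `C/[C:8]([Br:5])=[C:9](\C)[B:3](Br)Br`, an alkene in which C9-C8 is a double bond. Br5 passes from B3 to C8, which bears its methyl group and Br5. C9 bears its methyl group and B3, and B3 has two bromine atoms. As drawn, the two methyl groups stand on the same side of C9-C8, with B3 and Br5 on the other side.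

The two levels differ in how the energy is computed, not in the structures: the geometries are those of B3LYP-D3(BJ)/def2-SVP; the energies are electronic, in the gas phase; each reaction energy is taken between the separate, relaxed molecules of the two sides. This step's reaction energy is -19.8 kcal/mol at B3LYP-D3(BJ)/def2-SVP and -17.4 kcal/mol at ωB97M-V/def2-TZVP, a shift of +2.4 kcal/mol. Within the class, over 62 counted steps, shifts run from +2.6 kcal/mol to +4.3 kcal/mol in eight cases of ten, with a median of +3.8 kcal/mol; this step, one of those counted, lies under that span. For a further step in this class, the estimate of the reaction energy at ωB97M-V/def2-TZVP is the value at B3LYP-D3(BJ)/def2-SVP plus 3.8 kcal/mol, usually to within 1.2 kcal/mol (how far that span reaches from its median); such a margin covers the move from one level to the other and says nothing of the error left at the second. Applied to this step, the rule turns -19.8 kcal/mol into -16.0 kcal/mol (plus 3.8 kcal/mol), where ωB97M-V/def2-TZVP gives -17.4 kcal/mol, 1.4 kcal/mol away, outside the margin.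

How often such an estimate holds was counted on some computed cases of the class; for further cases it may hold less often.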